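In the step `N[N:8]1[C:4](=O)[CH2:3][CH2:9]1>>N[N:8]=[CH2:9].O=[C:4]=[CH2:3]`, what becomes of the bonds C9-C3, N8-C4, C3-C4 and C9-N8, and where does the barrier of this step stand among its like?

By its class are meant the steps of two public data sets, computed anew, that share its pattern of bonds formed, broken and changed in order between the same elements.

C9-C3 and N8-C4 have to break. Both are single bonds of the ring, and they share no atom. No bond forms between atoms that were apart in the reactant.

The reactant `N[N:8]1[CH2:9][CH2:3][C:4]1=O` is a beta-lactam, a ring of four atoms that runs from the nitrogen N8 to the carbonyl carbon C4, on to the methylene carbon C3, on to the methylene carbon C9 and back to N8. N8 and C4 make up the amide link of this ring. N8 has three neighbours: C4, C9 and the nitrogen of an amino group outside the ring, and it bears no hydrogen. C4 carries the carbonyl oxygen beside its ring bonds to N8 and C3. C3 and C9 each carry two hydrogens. As drawn, the nitrogen-nitrogen bond stays single and the carbon-oxygen bond stays double on both sides of the reaction.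

At the saddle point the reacting atoms N8, C4, C3 and C9 form a ring of four atoms.

The reactant ends as two separate molecules. One is `[CH2:9]=[N:8]N`, the hydrazone of formaldehyde: C9-N8 rises to a double bond, and N8 now has C9 and the amino nitrogen as its only neighbours. The other is the ketene `[CH2:3]=[C:4]=O`: C3-C4 rises to a double bond, and C4 now bears two double bonds, one to C3 and one to oxygen.

Counted from the minimum at the reactant end of the path: electronic energies, gas phase, geometries from B3LYP-D3(BJ)/def2-SVP throughout.

68.2 kcal/mol at B3LYP/def2-SVP, 67.5 kcal/mol at B3LYP-D3(BJ)/def2-SVP: this step's barrier moves by -0.7 kcal/mol between the two.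

The 85 steps of its class computed alike show -0.5 kcal/mol in the median for that change, eight of ten between -0.8 kcal/mol and +0.1 kcal/mol: this step lies inside that span.

A small median move, -0.5 kcal/mol: what counts on a next step of this class computed alike is the allowance, 0.6 kcal/mol around the barrier at B3LYP/def2-SVP with the median added: it held in eight of ten or more of these steps.

On this step itself 68.2 kcal/mol with the median added gives 67.7 kcal/mol, 0.2 kcal/mol from the 67.5 kcal/mol at B3LYP-D3(BJ)/def2-SVP: within that allowance; with nothing added the two barriers lie 0.7 kcal/mol apart; this step is itself among the 85 steps counted.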